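`FC(F)(F)[C:1](=[CH2:5])[N-:4][N+:6]#[C:2]c1ccccc1`

Which bonds change in this step, between which atoms, and how high is its barrier? A trifluoromethyl group sits on C1 and a phenyl group sits on C2 in the step `FC(F)(F)[C:1](=[CH2:5])[N-:4][N+:6]#[C:2]c1ccccc1>>FC(F)(F)[C:1]1=[N:4][N:6]=[C:2](c2ccccc2)[CH2:5]1`. The step drawn here, read from left to right, is a 1,5-electrocyclisation of an N-vinyl nitrile imine.

The reactant is an open chain of five reacting atoms, running C5, C1, N4, N6, C2. Its end at C5 is a methylene group, a carbon with two hydrogens joined by a double bond to C1. C1 has three neighbours: C5, N4 and the carbon of the trifluoromethyl group. N4 bears a formal negative charge and has two neighbours, C1 and N6. N6 bears a formal positive charge and is joined by a triple bond to C2. C2 has two neighbours, N6 and a carbon of the phenyl ring. The two formal charges stand on adjacent nitrogens, and the molecule as a whole is neutral. The chain ends, C5 and C2, share no bond in the reactant.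

Four bonds change. C2-C5 forms, and this new bond joins the two ends of the chain. C1-C5 drops to a single bond. N4-C1 rises to a double bond. C2-N6 drops from a triple to a double bond. Nothing breaks, and no hydrogen changes its atom. The bonds of the phenyl ring and of the trifluoromethyl group stand outside these changes.

The product `FC(F)(F)[C:1]1=[N:4][N:6]=[C:2](c2ccccc2)[CH2:5]1` is a five-membered ring with two adjacent nitrogens and no formal charges, in which C5 and its two hydrogens now link C1 and C2.

Barriers from the reactant at its lowest located minimum, in electronic energy, in the gas phase, on geometries optimised at B3LYP-D3(BJ)/def2-SVP. At B3LYP-D3(BJ)/def2-SVP this step's barrier is 19.3 kcal/mol, at ωB97M-V/def2-TZVP 14.7 kcal/mol: a move by -4.6 kcal/mol. For that change the class's median is -3.4 kcal/mol over 100 steps computed alike; eight of ten lie between -4.6 kcal/mol and -2.9 kcal/mol; this step lies at the lower edge of that span. A next step of this class computed alike: its barrier at B3LYP-D3(BJ)/def2-SVP plus the class's median, give or take 1.2 kcal/mol, is what to expect at ωB97M-V/def2-TZVP: it held in eight of ten or more of these steps. For this step too the sum came within the allowance: 15.9 kcal/mol, 1.2 kcal/mol from its barrier at ωB97M-V/def2-TZVP; taken as it is, the barrier at B3LYP-D3(BJ)/def2-SVP misses that at ωB97M-V/def2-TZVP by 4.6 kcal/mol; this step is itself among the 100 steps counted.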